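Which number do I take as "the barrier" of this step, when one saddle point gets quoted with several values?

Three bonds change in `CC(=O)OC[C@@:8]1([N+:3](C)(C)[O-:1])CC[CH2:9]1>>CC(=O)OC[C:8]1=[CH:9]CC1.C[N:3](C)[OH:1]`: H9-O1 forms, H9-C9 breaks and C8-N3 breaks. The ring in the reactant has four members, all of them carbon. C8 carries N3 and the side chain with the ester group, and C9, its neighbour in the ring, carries H9. N3 bears two methyl groups and a positive formal charge; O1, bonded to N3, bears a negative formal charge. The hydrogen H9 has to pass from C9 to O1, and C9-C8 rises to a double bond in the ring of the product. As drawn, from left to right, this step is a Cope elimination.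

Three questions stand open. How high is the saddle point? How far does that figure move from one kind of energy to the next? And how far does it move on the same geometries at other levels of theory?

From here on, unless the sentence names something else, read every energy as electronic energy at ωB97M-V/def2-TZVP on geometries from B3LYP-D3(BJ)/def2-SVP in the gas phase and every barrier as measured from the reactant at its lowest located minimum. The step then faces a barrier of 31.3 kcal/mol above the reactant at its lowest located minimum, in electronic energy at ωB97M-V/def2-TZVP//B3LYP-D3(BJ)/def2-SVP in the gas phase.

Now go from one kind of energy to the next. Zero-point energy is the vibrational energy that a molecule holds even in its lowest vibrational state. With that term included, the step shows a barrier of 26.9 kcal/mol above the reactant at its lowest located minimum, in electronic energy with zero-point energy at ωB97M-V/def2-TZVP//B3LYP-D3(BJ)/def2-SVP in the gas phase. Enthalpy brings a barrier of 27.1 kcal/mol above the reactant at its lowest located minimum, in enthalpy at ωB97M-V/def2-TZVP//B3LYP-D3(BJ)/def2-SVP in the gas phase. The harmonic free energy gives a barrier of 26.7 kcal/mol above the reactant at its lowest located minimum, in free energy (harmonic, 1 atm) at ωB97M-V/def2-TZVP//B3LYP-D3(BJ)/def2-SVP in the gas phase. Treating the low modes after Grimme gives a barrier of 26.6 kcal/mol above the reactant at its lowest located minimum, in free energy (low modes after Grimme, 1 atm) at ωB97M-V/def2-TZVP//B3LYP-D3(BJ)/def2-SVP in the gas phase. With the other standard state, the harmonic free energy shows a barrier of 26.7 kcal/mol above the reactant at its lowest located minimum, in free energy (harmonic, 1 M) at ωB97M-V/def2-TZVP//B3LYP-D3(BJ)/def2-SVP in the gas phase. The low-mode treatment at that standard state shows a barrier of 26.6 kcal/mol above the reactant at its lowest located minimum, in free energy (low modes after Grimme, 1 M) at ωB97M-V/def2-TZVP//B3LYP-D3(BJ)/def2-SVP in the gas phase.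

Now keep the geometries and change the level. One set of structures, the saddle point and the minima on both sides as optimised at B3LYP-D3(BJ)/def2-SVP, gives a barrier in electronic energy above the reactant at its lowest located minimum in the gas phase of 21.4 kcal/mol at B3LYP-D3(BJ)/def2-SVP, 24.2 kcal/mol at B3LYP-D3(BJ)/def2-TZVP, 31.9 kcal/mol at M06-2X/6-31G(d), 29.5 kcal/mol at ωB97X-D/6-311+G(d,p) and 31.3 kcal/mol at ωB97M-V/def2-TZVP. Read each against the geometry's own level. Staying with the same functional, set against B3LYP-D3(BJ)/def2-SVP, B3LYP-D3(BJ)/def2-TZVP//B3LYP-D3(BJ)/def2-SVP raises the barrier, counted from the reactant at its lowest located minimum, by 2.8 kcal/mol; both barriers are in electronic energy in the gas phase. With another functional and another basis set, set against B3LYP-D3(BJ)/def2-SVP, M06-2X/6-31G(d)//B3LYP-D3(BJ)/def2-SVP raises the barrier, counted from the reactant at its lowest located minimum, by 10.5 kcal/mol; both barriers are in electronic energy in the gas phase. A further functional and basis set give the third comparison: set against B3LYP-D3(BJ)/def2-SVP, ωB97X-D/6-311+G(d,p)//B3LYP-D3(BJ)/def2-SVP raises the barrier, counted from the reactant at its lowest located minimum, by 8.1 kcal/mol; both barriers are in electronic energy in the gas phase.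

Where does the step lead? The step has a reaction energy that comes to 0.8 kcal/mol between the minima at the two ends of the path, in electronic energy at B3LYP-D3(BJ)/def2-SVP in the gas phase. It has a reaction energy that comes to 5.0 kcal/mol between the minima at the two ends of the path, in electronic energy at ωB97M-V/def2-TZVP//B3LYP-D3(BJ)/def2-SVP in the gas phase.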